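The bonds that have to break in `CC(C)=[C:8]1[O:9][C:4](=O)[C@@H:2]1c1ncco1>>CC(C)=[C:8]=[CH:2]c1ncco1.O=[C:4]=[O:9]` are C2-C4 and O9-C8. The step drawn here, read from left to right, is a loss of carbon dioxide from a 4-alkylidene beta-lactone to an allene.

The one molecule on the left, `CC(C)=[C:8]1[O:9][C:4](=O)[C@@H:2]1c1ncco1`, is built on a four-membered ring of C2, C4, O9 and C8. C4 is the carbonyl carbon of the lactone, and O9 is the ring oxygen that links it to C8. C8 carries an exocyclic double bond to a carbon with two methyl groups. C2 carries one hydrogen and an oxazole ring, attached through the oxazole carbon that lies between nitrogen and oxygen. In the drawing of the lactone, C2 is a stereocentre; the drawn allene has no stereo mark at C2.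

The right side holds two molecules. The two bonds that break lie opposite each other in the ring, which parts the ring atoms into two pairs, C4 with O9 and C2 with C8. No new pair of atoms is joined: every bond on the product side links atoms already bonded on the reactant side. C4 and O9 leave with the carbonyl oxygen as `O=[C:4]=[O:9]`, where C4-O9 rises to a double bond. C2 and C8 end up in the allene `CC(C)=[C:8]=[CH:2]c1ncco1`, where C2-C8 rises to a double bond. C8 is the central carbon of that allene.

The geometries, the harmonic frequencies and the energies all come from one level, B3LYP-D3(BJ)/def2-SVP in the gas phase; a reaction energy here is the product side's energy less the reactant side's, taken between the separate, relaxed molecules of the two sides; the class is one in which one molecule becomes two. A correction of -2.8 kcal/mol leads from this step's reaction energy of -3.0 kcal/mol in electronic energy to -5.8 kcal/mol with zero-point energy. Zero-point energy is what vibrations hold even at absolute zero; one molecule ends as two, so some vibrations have turned into free motion, and the product side holds less zero-point energy. Across all classes, over 8,144 computed steps in which one molecule becomes two (none larger than 24 non-hydrogen atoms), the correction has a median of -3.8 kcal/mol, and four in five lie between -5.0 kcal/mol and -2.4 kcal/mol; for a step whose class is not counted, that gives: electronic reaction energy less 3.8 kcal/mol, margin 1.4 kcal/mol. In this class by itself 60 steps are counted: a median correction of -3.1 kcal/mol, with four in five from -3.3 kcal/mol to -2.9 kcal/mol; this step lies over that range. The class's rule gives a further step's reaction energy with zero-point energy as its electronic reaction energy less 3.1 kcal/mol, give or take 0.2 kcal/mol (how far that range reaches from its median); the margins told here describe the correction's spread, not the reaction energy's accuracy. For this step the coarser estimate is -6.8 kcal/mol, the computed value -5.8 kcal/mol: 1.0 kcal/mol away, inside the coarser rule's margin of 1.4 kcal/mol. With the class known, -3.0 kcal/mol less 3.1 kcal/mol comes to -6.1 kcal/mol, which leaves 0.3 kcal/mol to the computed -5.8 kcal/mol, outside the class's margin of 0.2 kcal/mol; the nearer estimate is the class's.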